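Bonds to track in `N#Cc1ccc(-c2ccc[c:4](-[c:8]3[n:5][o:1][c:7](=O)[o:2]3)c2)cc1>>N#Cc1ccc(-c2ccc[c:4]([N:5]=[C:8]=[O:2])c2)cc1.O=[C:7]=[O:1]`: C4-N5 forms, C4-C8 breaks, N5-O1 breaks, C7-O2 breaks, C8-O2 rises to a double bond, and O1-C7 rises to a double bond. So one bond forms, three break and two rise to double bonds, all in the same step.

Start with the reactant, `N#Cc1ccc(-c2ccc[c:4](-[c:8]3[n:5][o:1][c:7](=O)[o:2]3)c2)cc1`. Its heterocycle has five ring atoms. Going round it, C8 is bonded to N5, N5 to O1, O1 to C7, C7 to O2, and O2 back to C8. C8 also carries the aryl carbon C4, and C7 carries an exocyclic carbonyl oxygen, the one oxygen in the reaction without a label.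

Now atom by atom. C7 has three oxygen neighbours in the reactant and two in the product: it parts from O2 and ends up doubly bonded to O1 and to its carbonyl oxygen. That unit leaves as `O=[C:7]=[O:1]`, carbon dioxide. N5 parts from O1 and takes C4 in its place. C8 parts from C4 and keeps N5 and O2 as neighbours, now doubly bonded to each. What remains is the isocyanate `N#Cc1ccc(-c2ccc[c:4]([N:5]=[C:8]=[O:2])c2)cc1`. The aryl group has shifted from carbon to nitrogen, and C4 is its point of attachment at both ends.

The rest of the molecule is a spectator as drawn. On the inner ring, the outer ring stands meta to C4, and on the outer ring the cyano group stands para to the link between the two rings. Every changing bond joins two of the atoms C4, C8, N5, O1, C7 and O2.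

Energies are electronic, at B3LYP-D3(BJ)/def2-SVP; the barrier is counted from the minimum at the reactant end of the path; each number in a solvent rests on single points at the gas-phase geometries and is set against the gas phase; 0.5 kcal/mol or less counts as about the same.

The calculation finds a barrier of 42.3 kcal/mol in the gas phase for this step.

In acetonitrile the conductor-like model lowers the barrier by 0.6 kcal/mol and SMD lowers it by 0.7 kcal/mol.

In toluene the conductor-like model lowers the barrier by 0.3 kcal/mol and SMD lowers it by 0.2 kcal/mol: both count as about the same as in the gas phase.

Between the two solvents in the conductor-like model the barrier differs by 0.3 kcal/mol, which counts as about the same.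

Charges are IAO charges.

The labelled atoms are, as drawn, the aryl carbon C4 and the ring atoms C8, N5, O1, C7 and O2, and at them C4-N5 forms, C4-C8 breaks, N5-O1 breaks, C7-O2 breaks, C8-O2 rises to a double bond and O1-C7 rises to a double bond.

Signs aside, the labelled atoms bear 0.36 e more charge at the transition state than at the reactant end of the path.

Take 100 steps computed alike whose labelled atoms bear over 0.10 e more charge, signs aside, at the transition state: acetonitrile in the conductor-like model lowers the barrier in 62 of them, leaves it about the same in 21 and raises it in 17; this step is among the 62 with the lower barrier; in SMD acetonitrile lowers this step's barrier.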